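The bonds that have to be made and broken are read off the reaction as drawn: `CS[CH:9]=[C:3]=O.C1C[CH:1]=[CH:7]O1>>CS[C@@H:9]1[C:3](=O)[C@H:7]2OCC[C@@H:1]12`. As drawn, from left to right, this step is a [2+2] cycloaddition of a ketene with an alkene to a cyclobutanone. On the left stand two molecules. The ketene `CS[CH:9]=[C:3]=O` is an open chain in which C3 stands between C9 and an oxygen atom, with a double bond to each of them. C9 bears one hydrogen and a sulfur atom, and that sulfur carries a methyl group. The alkene `[CH:1]1=[CH:7]OCC1` is a five-membered ring of four carbons and one oxygen, and its double bond lies between C1 and C7. C7 is bonded to the ring oxygen and to one hydrogen, while C1 is bonded to a methylene group of the ring and to one hydrogen. Two bonds form: C9-C1 links the sulfur-bearing carbon to the ring carbon with no oxygen neighbour, and C3-C7 links the central ketene carbon to the oxygen-bearing ring carbon. C9-C3 drops to a single bond. C7-C1 drops to a single bond. On the right stands one molecule, `CS[C@@H:9]1[C:3](=O)[C@H:7]2OCC[C@H:1]21`, with a four-membered ring running through C9, C3, C7 and C1, fused to the five-membered ring at C7 and C1. C3 is now a ring carbonyl carbon, and C9, C7 and C1 are each drawn as stereocentres. One set of geometries, optimised at B3LYP-D3(BJ)/def2-SVP, serves both levels; each reaction energy is taken between the separate, relaxed molecules of the two sides; all energies are electronic energies in the gas phase. For this step the calculation gives a reaction energy of -17.6 kcal/mol at B3LYP/def2-SVP and of -24.9 kcal/mol at B3LYP-D3(BJ)/def2-SVP; the shift is -7.3 kcal/mol. For this class (85 counted steps), shifts run from -7.5 kcal/mol to -5.0 kcal/mol in eight cases of ten, with a median of -6.2 kcal/mol; this step is among those counted and lies inside that span. For a further step of this class, the estimate of the reaction energy at B3LYP-D3(BJ)/def2-SVP is the value at B3LYP/def2-SVP less 6.2 kcal/mol, usually to within 1.3 kcal/mol, as far as that span reaches from the median; what the margin covers is the shift's spread among the counted steps, not the error of either level. On this step: -17.6 kcal/mol less 6.2 kcal/mol gives -23.8 kcal/mol; the calculation at B3LYP-D3(BJ)/def2-SVP has -24.9 kcal/mol, 1.1 kcal/mol away, inside the margin.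

How often such an estimate holds was counted on some computed cases of the class; for further cases it may hold less often.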